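`O=[C:2]1[CH2:7][C:9](Cl)=[C:3](c2ccccc2)[CH2:1][O:6]1>>O=[C:2]=[O:6].Cl[C:9](=[CH2:7])[C:3](c1ccccc1)=[CH2:1]`

`O=[C:2]1[CH2:7][C:9](C(F)(F)F)=[C:3](c2ccccc2)[CH2:1][O:6]1>>O=[C:2]=[O:6].FC(F)(F)[C:9](=[CH2:7])[C:3](c1ccccc1)=[CH2:1]`

Each of the two reactions drawn here, read from left to right, is a retro-hetero-Diels-Alder loss of carbon dioxide from a 3,6-dihydro-2-pyranone to a diene.

One thing changes between the two structures: the group on C9 is a chlorine atom in the chloro member and a trifluoromethyl group, attached through its carbon, in the trifluoromethyl member. Everything else in the two starting materials is the same. Each is a cyclic ester with a six-membered ring. Going round that ring, the carbonyl carbon C2 is joined to the methylene carbon C7, then come the alkene carbons C9 and C3, then the methylene carbon C1 and the ring oxygen O6, which closes back onto C2. C3 carries a phenyl group.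

Two bonds break in both members: C7-C2 and C1-O6. No new bond forms between atoms that were apart; the rest of the work is a shuffle of double bonds. C7-C9 rises to a double bond, C3-C1 rises to a double bond, and C9-C3 drops to a single bond. O6-C2 gains double-bond character.

The changed group stands on C9. Neither breaking bond touches that atom, which keeps all its neighbours, but both of its ring bonds change, and it is bonded directly to C7, an atom that loses its bond to C2.

The products are carbon dioxide, made of C2, O6 and the carbonyl oxygen, and a diene. The diene is the chain C7, C9, C3, C1, with methylene ends at C7 and C1, the changed group on C9 and the phenyl group on C3.

Both members' barriers are counted from the reactant at its lowest located minimum; no structure is optimised anew for the other kind of energy: geometries and harmonic frequencies are those of B3LYP-D3(BJ)/def2-SVP; the level and the medium stay the same throughout: B3LYP-D3(BJ)/def2-SVP, in the gas phase; gaps of 1.0 kcal/mol or less are left uncalled; the zero-point-corrected energy is the electronic energy plus the zero-point energy of the harmonic vibrations.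

For the chloro member the barrier in electronic energy is 40.3 kcal/mol, for the trifluoromethyl member it is 44.1 kcal/mol; between the two lies a gap of 3.8 kcal/mol, the chloro member being the lower.

The chloro member comes to a barrier of 37.7 kcal/mol in the zero-point-corrected energy, the trifluoromethyl member to one of 41.5 kcal/mol; the gap is 3.8 kcal/mol, and the lower barrier is the chloro member's.

From electronic energy to the zero-point-corrected energy the chloro member's barrier moves by -2.6 kcal/mol and the trifluoromethyl member's by -2.6 kcal/mol: taken as the trifluoromethyl member's barrier less the chloro member's, the gap is +3.8 kcal/mol before the change and after, the same to the tenth.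

Among 387 counted pairs that 306 reactions of the class form, a single barrier moves by a median of 2.5 kcal/mol, the gap of a pair by a median of 0.1 kcal/mol, signs left aside; eight of ten gaps stay within 0.4 kcal/mol; counted over the 267 pairs whose gap is called in electronic energy: the same order in the zero-point-corrected energy in 257, the other order in none, too close to call in 10; this pair is one of those counted.

Turning to a further pair of the class, the gap in the zero-point-corrected energy is estimated as the gap in electronic energy, plus or minus 0.4 kcal/mol in eight cases of ten; against a gap's 0.1 kcal/mol, a barrier's own median move is 2.5 kcal/mol: twice as much or more; these numbers are on the change of the kind of energy alone, not on how true the harmonic treatment is.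

This pair's gap moves by 0.0 kcal/mol, within the allowance of 0.4 kcal/mol; the pair's order holds: the chloro member has the lower barrier in electronic energy and in the zero-point-corrected energy.

How often such an estimate holds was counted on some computed cases of the class; for further cases it may hold less often.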